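`C/[N:2]=[C:3](\C(F)(F)F)[CH-:1][N+:8]#[C:7]C(F)(F)F`

Let us start at C7, the one position we vary. Four groups go on it: trifluoromethyl, ethyl, propyl and methoxymethyl. The methyl group on N2 and the trifluoromethyl group on C3 stay put throughout. Here is the trifluoromethyl member drawn out with its labels: `C/[N:2]=[C:3](\C(F)(F)F)[CH-:1][N+:8]#[C:7]C(F)(F)F>>C[n:2]1[c:3](C(F)(F)F)[cH:1][n:8][c:7]1C(F)(F)F`.

We read the left side slowly. N2 carries the methyl group and is double-bonded to C3. C3 is joined to C1, which carries a hydrogen and a formal negative charge. C1 is joined to N8, which has a formal positive charge, and N8 is triple-bonded to C7. That makes five atoms in a row, with N2 at one end and C7 at the other.

The one bond that forms as drawn is C7-N2, and it joins those two ends. No bond breaks as drawn. The product `C[n:2]1[c:3](C(F)(F)F)[cH:1][n:8][c:7]1C(F)(F)F` holds a five-membered ring, and both formal charges have gone. On the right, N2 keeps its methyl group, C3 keeps its trifluoromethyl group and C1 keeps its hydrogen. The varied group stays on C7, now a ring carbon between N2 and N8. C3-N2, drawn double on the left, and C7-N8, drawn triple on the left, both end up in the ring, and C1-C3 gains double-bond character.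

The other three members do the same thing from their own reactants. We write them under the first drawing: the ethyl member `CCC#[N+][CH-]/C(=N/C)C(F)(F)F`, the propyl member `CCCC#[N+][CH-]/C(=N/C)C(F)(F)F` and the methoxymethyl member `C/N=C(/[CH-][N+]#CCOC)C(F)(F)F`.

Now, where does the change sit? The varied group is bonded directly to C7, the carbon that takes up the new bond. So the variation lies on a reacting atom itself, while the nitrogen that arrives at C7 is N2 in every member. In all four, the atom attached to C7 is a carbon, and we can sort the members by what that carbon carries. The ethyl and propyl groups are plain chains of two and three carbons, with carbon and hydrogen alone. The methoxymethyl group has an oxygen bonded to that carbon. The trifluoromethyl group has three fluorines on it, and that member then bears two trifluoromethyl groups, one on C3 and one on C7. So we have two pairs on the board: two members with only carbon and hydrogen in the group, and two with another element bonded to the carbon on C7.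

That leaves us with open questions. What does the climb to the transition state cost in each member? Do the two members of a pair stand side by side? And which other quantity changes from member to member along with that climb? We take one quantity at a time.

A word on conventions comes first: the setting, unless another is named: electronic energy, ωB97M-V/def2-TZVP//B3LYP-D3(BJ)/def2-SVP, the gas phase, with a barrier measured from the reactant at its lowest located minimum.

Now the climb for all four members at once: in rising order of the barrier in electronic energy above the reactant at its lowest located minimum at ωB97M-V/def2-TZVP//B3LYP-D3(BJ)/def2-SVP in the gas phase: the ethyl member, 0.5 kcal/mol, and the propyl member, 0.6 kcal/mol, and the methoxymethyl member, 1.2 kcal/mol, and the trifluoromethyl member, 1.3 kcal/mol, about the same. Across the series we have a range of 0.8 kcal/mol between the lowest and the highest value of the barrier in electronic energy above the reactant at its lowest located minimum at ωB97M-V/def2-TZVP//B3LYP-D3(BJ)/def2-SVP in the gas phase in the series.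

The next quantity is the energy between the two ends of the reaction. How much lies between the open chain and the five-membered ring in each member? In rising order of the reaction energy in electronic energy between the reactant and the product, each at its lowest located minimum at ωB97M-V/def2-TZVP//B3LYP-D3(BJ)/def2-SVP in the gas phase: the trifluoromethyl member, -73.1 kcal/mol; the ethyl member, -70.5 kcal/mol, and the methoxymethyl member, -70.2 kcal/mol, and the propyl member, -69.8 kcal/mol, about the same.

Now we turn to the geometry at the saddle point. How far apart do C7 and N2 stand there? In rising order of the length of C7-N2 at the transition state: the methoxymethyl member, 2.61 Å; the propyl member, 2.66 Å, and the ethyl member, 2.68 Å, and the trifluoromethyl member, 2.69 Å, about the same.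

A distance gives us one view of the new bond, and bond order gives us another, for which bond orders are Wiberg bond orders in the IAO basis, at B3LYP-D3(BJ)/def2-SVP. How much of the change in C7-N2 has been made by the time each member reaches the saddle point? We go through the members in the order of our drawings. C7-N2 has made 6% of its change in bond order at the transition state of the trifluoromethyl member, and C7-N2 has made 7% of its change in bond order at the transition state of the ethyl member. Likewise, C7-N2 has made 7% of its change in bond order at the transition state of the propyl member, and C7-N2 has made 8% of its change in bond order at the transition state of the methoxymethyl member.

Where on the path does that put the saddle point? The transition state is early in all four members.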